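The forecaster could see the two drawn structures, the list of bonds that change, and the method to be used. It had no energy, no distance and no bond order to lean on. The starting material is `C/[CH:1]=[CH:6]\[C:5](N)(N)[CH:4]=O` and the product is `C[C@@H:1]([CH:4]=O)[CH:6]=[C:5](N)N`. Reading the drawings is simple enough. C5 carries two amino groups and the formyl carbon C4. C1 carries a methyl group and is joined to C6 by a double bond. In the step the formyl group walks from one end of the three-carbon chain to the other. C5-C4 breaks, and C4-C1 forms. C6-C1 drops to a single bond, and C5-C6 rises to a double bond. The reacting atoms C1, C6, C5 and C4 make up a ring of four atoms at the transition state.

From that picture the forecaster reasoned as follows. It pictured the formyl carbon bridging the two ends of the chain in one event, and it expected that carbon to be at roughly equal reach of both. The forecaster argued that the lone pairs of the two amino groups would feed C5 as its bond to C4 stretched. It thought that the chain would take on positive character at C5, and that the formyl carbon would turn carbanion-like with the oxygen taking up the charge. The forecaster concluded that this polarisation should bring the barrier down a good way from that of a plain hydrocarbon shift. It also reasoned that the methyl-bearing C1 would give no such help, so that the new bond should already be well developed at the top of the climb. The forecaster expected both distances to be stretched beyond a normal single bond, with the forming one the longer of the two. Weighing a stabilised product against that demand at C1, the forecaster guessed a central transition state.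

Now to the optimised saddle point, which has a single imaginary frequency of 326i cm-1. Start with the new bond. The formyl carbon sits off its destination with a C4-C1 distance of 2.34 Å at the transition state, on its way to a C4-C1 distance of 1.52 Å at the product end of the path. The blind forecast of 2.25 Å for C4-C1 at the transition state came out 0.09 Å too short, which counts as a hit. The old bond starts from a C5-C4 distance of 1.55 Å at the reactant end of the path, and the saddle point shows a C5-C4 distance of 2.09 Å at the transition state. For this distance, the forecast of 2.10 Å for C5-C4 came out 0.01 Å too long, which counts as a hit.

How far along is each bond in electronic terms? A word on definitions: the bond orders are of Wiberg's kind, in the IAO basis and the charges are IAO charges, at B3LYP-D3(BJ)/def2-SVP. The structure has a C4-C1 bond order of 0.27 at the transition state and a C5-C4 bond order of 0.27. Set against the end points, C4-C1 stands at 26% of its change in bond order, while C5-C4 stands at 72% of its change in bond order. The new bond is thus less developed at the top of the climb than the forecaster expected. In the backbone the calculation finds a C5-C6 bond order of 1.08 and a C6-C1 bond order of 1.20. On average the two forming and breaking bonds stand at 49% of their change in bond order. On the placement along the path, the blind forecast that the transition state would be central holds: the transition state is central.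

What remains is the height of the climb. The convention comes in here: barriers are counted from the minimum at the reactant end of the path; unless something else is named they are given in electronic energy, in the gas phase, at ωB97M-V/def2-TZVP//B3LYP-D3(BJ)/def2-SVP. The overall change is a reaction energy in electronic energy between the minima at the two ends of the path at ωB97M-V/def2-TZVP//B3LYP-D3(BJ)/def2-SVP in the gas phase that comes to -7.0 kcal/mol. Three methods were applied to the same geometries. The geometry method itself yields a barrier of 46.5 kcal/mol in electronic energy above the minimum at the reactant end of the path at B3LYP-D3(BJ)/def2-SVP in the gas phase. A second functional returns a barrier of 51.5 kcal/mol in electronic energy above the minimum at the reactant end of the path at M06-2X/def2-TZVP//B3LYP-D3(BJ)/def2-SVP in the gas phase. The reference method comes to a barrier of 54.0 kcal/mol in electronic energy above the minimum at the reactant end of the path at ωB97M-V/def2-TZVP//B3LYP-D3(BJ)/def2-SVP in the gas phase. The blind forecast of 32.0 kcal/mol for the barrier in electronic energy above the minimum at the reactant end of the path at ωB97M-V/def2-TZVP//B3LYP-D3(BJ)/def2-SVP in the gas phase came out 22.0 kcal/mol too low.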